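Notes to self on what the barrier of this step means. Start with the drawing: `Br[C:3]([CH:9]=[C:6]=[O:7])=[O:4].C[CH:10]=[O:2]>>C[C@H:10]1[O:4][C:3](Br)=[CH:9][C:6](=[O:7])[O:2]1`. In `Br[C:3]([CH:9]=[C:6]=[O:7])=[O:4]` C3 carries the bromine and the oxygen O4, C9 is the one carbon between C3 and C6, and C6 carries the outer oxygen O7. In `C[CH:10]=[O:2]` C10 bears a methyl group and the oxygen O2. Two bonds form, O4-C10 and C6-O2, and the product `C[C@@H:10]1[O:2][C:6](=[O:7])[CH:9]=[C:3](Br)[O:4]1` is a six-membered ring with two ring oxygens. On paper C3-C9 rises to a double bond. O4-C3 drops to a single bond, C9-C6 drops to a single bond, and C10-O2 drops to a single bond.

The forecaster reasoned that a lone pair on O2 would attack C6 at almost no cost. It reasoned that O4 would then use a lone pair of its own on C10. Because lone pairs would do the work, the forecaster expected that little orbital twisting would be needed and that the climb would be cheap. The bromine was expected to help the attack at C6, while the effects of the methyl group were expected to cancel. For the reaction energy the forecaster argued that turning a ketene into an ester should pay well, and that the carbon between two oxygens should add stability.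

Convention before any energy: unless something else is named, an energy here is an electronic energy at ωB97M-V/def2-TZVP on geometries from B3LYP-D3(BJ)/def2-SVP in the gas phase, and a barrier is counted from the separated molecules. With that setting the saddle point stands for a 3.1 kcal/mol barrier in electronic energy above the separated molecules at ωB97M-V/def2-TZVP//B3LYP-D3(BJ)/def2-SVP in the gas phase. The blind forecast of 11.0 kcal/mol for the barrier in electronic energy above the separated molecules at ωB97M-V/def2-TZVP//B3LYP-D3(BJ)/def2-SVP in the gas phase came out 7.9 kcal/mol too high. For the two sides of the step the calculation gives a reaction energy of -22.8 kcal/mol in electronic energy between the separate, relaxed molecules of the two sides at ωB97M-V/def2-TZVP//B3LYP-D3(BJ)/def2-SVP in the gas phase. On that quantity, the blind forecast of -24.0 kcal/mol for the reaction energy in electronic energy between the separate, relaxed molecules of the two sides at ωB97M-V/def2-TZVP//B3LYP-D3(BJ)/def2-SVP in the gas phase came out 1.2 kcal/mol too low, which counts as a hit.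

Now the starting point of the count. The two partners form a complex, and from there the same saddle point means an 8.1 kcal/mol barrier in electronic energy above the complex of the two partners at ωB97M-V/def2-TZVP//B3LYP-D3(BJ)/def2-SVP in the gas phase. At the level of the geometries, counted from the complex of the two partners the barrier in electronic energy at B3LYP-D3(BJ)/def2-SVP in the gas phase is 6.4 kcal/mol higher than counted from the separated molecules. One caution: in a basis of this size each partner borrows the other's basis functions once the two are close, which lowers the complex and the transition state by a few kcal/mol against the separated molecules (basis-set superposition).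

Next the level of theory, on the same geometries: the barrier in electronic energy above the separated molecules in the gas phase, always with the saddle point and the minima on both sides as optimised at B3LYP-D3(BJ)/def2-SVP, comes to -1.4 kcal/mol at B3LYP-D3(BJ)/def2-SVP, 3.8 kcal/mol at M06-2X/def2-TZVP, 4.9 kcal/mol at ωB97X-D/def2-TZVP and 3.1 kcal/mol at ωB97M-V/def2-TZVP. As shifts against the geometry's own level, in electronic energy in the gas phase, the change from B3LYP-D3(BJ)/def2-SVP to M06-2X/def2-TZVP//B3LYP-D3(BJ)/def2-SVP raises the barrier, counted from the separated molecules, by 5.2 kcal/mol. Likewise, in electronic energy in the gas phase, the change from B3LYP-D3(BJ)/def2-SVP to ωB97X-D/def2-TZVP//B3LYP-D3(BJ)/def2-SVP raises the barrier, counted from the separated molecules, by 6.3 kcal/mol.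

The medium comes at the end. For acetonitrile, going from the gas phase to a conductor-like polarizable continuum model of acetonitrile at B3LYP-D3(BJ)/def2-SVP, in electronic energy, raises the barrier, counted from the separated molecules, by 1.5 kcal/mol. With the other model of the same solvent, going from the gas phase to the SMD (solvation model based on density) continuum model of acetonitrile at B3LYP-D3(BJ)/def2-SVP, in electronic energy, moves the barrier, counted from the separated molecules, by 0.7 kcal/mol, which counts as about the same. For toluene, going from the gas phase to the SMD (solvation model based on density) continuum model of toluene at B3LYP-D3(BJ)/def2-SVP, in electronic energy, moves the barrier, counted from the separated molecules, by 0.7 kcal/mol, which counts as about the same.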